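The bonds that have to be made and broken are named by the atom labels of the reaction as drawn: `COC(=O)[C:10]1=[C:8](C(C)=O)[O:1][C:7](=[O:4])[C:2]1=[O:6]>>COC(=O)[C:10]([C:8](C(C)=O)=[O:1])=[C:2]=[O:6].[C-:7]#[O+:4]`. As drawn, from left to right, this step is a loss of carbon monoxide from a furan-2,3-dione to an alpha-oxoketene. The reactant `COC(=O)[C:10]1=[C:8](C(C)=O)[O:1][C:7](=[O:4])[C:2]1=[O:6]` is a five-membered ring of C10, C8, O1, C7 and C2, with O1 as its one ring oxygen and a double bond between C10 and C8. The ring carbons differ in what they carry. C10 bears the methyl ester group, C8 bears the acetyl group, and C7 and C2 are neighbouring carbonyl carbons, C7 carrying O4 and C2 carrying O6. Two bonds break, O1-C7 and C7-C2, and these are the two ring bonds that hold C7. The ring opens, and C7 leaves with O4 as `[C-:7]#[O+:4]`. No bond forms between atoms that were apart in the reactant. The rest of the change lies in bond orders. C7-O4, a double bond in the reactant, is drawn as the triple bond of carbon monoxide, with a formal negative charge on C7 and a formal positive charge on O4. O1-C8 rises to a double bond, C10-C8 drops to a single bond, and C2-C10 rises to a double bond. C2-O6 is drawn as a double bond on both sides of the arrow. The ester and acetyl groups are drawn unchanged. The product `COC(=O)[C:10](=[C:2]=[O:6])[C:8](=[O:1])C(C)=O` is an open chain: C10 now bears the ester group, a double bond to C2 and a single bond to C8, C2 is a ketene carbon bonded to C10 and O6, and C8 is a ketone carbon bearing O1 beside the acetyl group. Geometries from B3LYP-D3(BJ)/def2-SVP; on them electronic energies in the gas phase, barriers from the reactant at its lowest located minimum. At B3LYP-D3(BJ)/def2-SVP this step's barrier is 22.5 kcal/mol, at B3LYP-D3(BJ)/def2-TZVP 19.1 kcal/mol: a move by -3.4 kcal/mol. The 219 steps of its class computed alike show -3.4 kcal/mol in the median for that change, eight of ten between -4.3 kcal/mol and -2.9 kcal/mol: this step lies inside that span. In eight of ten or more of these steps the class's median, added to the barrier at B3LYP-D3(BJ)/def2-SVP, gave the barrier at B3LYP-D3(BJ)/def2-TZVP to within 0.9 kcal/mol: on a next step of the class computed alike allow for that much. Held against this step: the sum, 19.1 kcal/mol, lies 0.0 kcal/mol from the barrier at B3LYP-D3(BJ)/def2-TZVP, 19.1 kcal/mol: inside the allowance.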